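`Cl/[CH:9]=[CH:2]/[CH:1]=[CH2:4].O=C1N(C2CC2)C(=O)[CH:6]=[CH:8]1`

I start with the ring of atoms in which the bonds change. C4, C1, C2 and C9 come from the chlorodiene `Cl/[CH:9]=[CH:2]/[CH:1]=[CH2:4]`. C6 and C8 come from the imide `O=C1N(C2CC2)C(=O)[CH:6]=[CH:8]1`. At the saddle point the reacting atoms form a ring of six, and its shape is endo.

Now I go round bond by bond. C4-C8 forms. C9-C6 forms. That makes two new bonds, one at each end of the four-carbon chain. C4-C1 drops to a single bond. C2-C9 drops to a single bond. C1-C2 rises to a double bond. C8-C6 drops to a single bond. The chlorine stays on C9. The nitrogen keeps its cyclopropyl group, and both carbonyl groups stay as drawn. I write down the product: `O=C1[C@@H]2[C@H](Cl)C=CC[C@@H]2C(=O)N1C1CC1`.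

The step is settled. Next I fix the geometries. The saddle point and the minima on both sides were optimised at B3LYP-D3(BJ)/def2-SVP, in the gas phase. Every other level is a single point on those structures.

What is still open? How high is the barrier at the geometry's own level? What does each other level make of the same saddle point? How many kilocalories lie between one answer and another?

I need a convention to go on: unless something else is named, an energy here is an electronic energy at B3LYP-D3(BJ)/def2-SVP in the gas phase, and a barrier is counted from the separated molecules.

I begin at home, where the optimisation yields a barrier of 5.6 kcal/mol in electronic energy above the separated molecules at B3LYP-D3(BJ)/def2-SVP in the gas phase. I keep the hybrid and take the other basis set, which returns a barrier of 18.9 kcal/mol in electronic energy above the separated molecules at B3LYP/6-31G(d)//B3LYP-D3(BJ)/def2-SVP in the gas phase. Then I turn to the range-separated family, and its single point comes out as a barrier of 10.4 kcal/mol in electronic energy above the separated molecules at ωB97X-D/def2-SVP//B3LYP-D3(BJ)/def2-SVP in the gas phase. The triple-zeta single point leaves me with a barrier of 14.9 kcal/mol in electronic energy above the separated molecules at ωB97X-D/def2-TZVP//B3LYP-D3(BJ)/def2-SVP in the gas phase.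

Four barriers are noted for one saddle point. Now the shifts against the geometry's own level, in the same order. In electronic energy in the gas phase, the change from B3LYP-D3(BJ)/def2-SVP to B3LYP/6-31G(d)//B3LYP-D3(BJ)/def2-SVP raises the barrier, counted from the separated molecules, by 13.4 kcal/mol. In electronic energy in the gas phase, the change from B3LYP-D3(BJ)/def2-SVP to ωB97X-D/def2-SVP//B3LYP-D3(BJ)/def2-SVP raises the barrier, counted from the separated molecules, by 4.9 kcal/mol. In electronic energy in the gas phase, the change from B3LYP-D3(BJ)/def2-SVP to ωB97X-D/def2-TZVP//B3LYP-D3(BJ)/def2-SVP raises the barrier, counted from the separated molecules, by 9.3 kcal/mol.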